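Start with what the drawing shows. In `C/[C:5](O)=[N:1]/C[CH2:9][NH:7]O` the carbon C5 bears a methyl group and a hydroxyl group and is doubly bonded to N1. From N1 a chain of two methylene groups runs to N7, the second of them being C9, and N7 carries a hydrogen and a hydroxyl group of its own. The product `C[C:5](O)([N:1]1C[CH2:9]1)[NH:7]O` has a three-membered ring made of N1, C9 and the other methylene carbon, while N7 now sits on C5. To get there, N7-C5 forms, C9-N1 forms and C9-N7 breaks. The reacting atoms N1, C5, N7 and C9 make a ring of four at the transition state.

What would one say without a computer? The forecaster reasoned that N7 would go for C5 as the opening move. It reasoned that N7, once partly bonded to C5, would act as a leaving group and loosen its bond to C9. The forecaster thought that N1 would commit to C9 only afterwards, so that the cleavage at C9 should run ahead of the ring closure. From this sequence it expected a path in two stages, addition and then displacement, with a late transition state. The forecaster argued that closing a small ring and cutting a carbon-nitrogen bond without any stabilisation of charge should be costly, and it committed to a barrier on that reasoning.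

A sceptic needs conventions before any number. On the energies: what follows is electronic energy at B3LYP-D3(BJ)/def2-SVP in the gas phase wherever nothing else is named, with each barrier counted from the minimum at the reactant end of the path. On the bonds: by bond order is meant the Wiberg bond order in the IAO basis.

Where do the atoms stand at the start of the stretch that matters, and what has been paid by then? In the calculation, 1% into the stretch of the path in which the bonds change, the electronic energy at B3LYP-D3(BJ)/def2-SVP in the gas phase stands at 25.5 kcal/mol above the minimum at the reactant end of the path; N7-C5 is 2.18 Å long (bond order 0.17), C9-N1 is 2.43 Å long (0.01), C9-N7 is 1.45 Å long (1.03).

The next thing to know is the top of the path: what do the three bonds look like there? At that place, 70% into that stretch the energy stands at 72.7 kcal/mol; N7-C5 is 1.50 Å long (bond order 0.88), C9-N1 is 2.17 Å long (0.43), C9-N7 is 2.24 Å long (0.35).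

How high is that, stated as a barrier? The path's own level yields a barrier of 72.7 kcal/mol in electronic energy above the minimum at the reactant end of the path at B3LYP-D3(BJ)/def2-SVP in the gas phase. Does a second functional with a bigger basis, on the same geometry, say something else? It returns a barrier of 75.1 kcal/mol in electronic energy above the minimum at the reactant end of the path at ωB97M-V/def2-TZVP//B3LYP-D3(BJ)/def2-SVP in the gas phase. On the height, then, the blind forecast of 55.0 kcal/mol for the barrier in electronic energy above the minimum at the reactant end of the path at B3LYP-D3(BJ)/def2-SVP in the gas phase came out 17.7 kcal/mol too low.

Which bond moves when? Two statements can be made about N7-C5. Along the path N7-C5 changes before C9-N1. Likewise, along the path N7-C5 changes before C9-N7. For the two bonds at C9 there are the midpoints of their changes: C9-N7 reaches half of its change at 61% of the stretch of the path in which the bonds change, and C9-N1 reaches half of its change at 73% of that stretch. The sequence at C9: the blind forecast that C9-N7 would change before C9-N1 along the path has the numbers leaning in its favour: they put C9-N7 ahead, though not by enough on every measure for a firm call.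

Where on the path does the summit fall? The forecast that the transition state would be late holds: judged by how far the bond changes have come, the transition state is late.

What remains is the number of stages, and here the forecast that the path would run in two stages does not hold: the path has a single stage.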